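Straight off the drawing, `N#C[C:7]#[N+:4][O-:2].O=C1C=C(Br)C(=O)[CH:8]=[CH:9]1>>N#C[C:7]1=[N:4][O:2][C@H:9]2C(=O)C=C(Br)C(=O)[C@@H:8]12`: the cyano group sits on C7 of the nitrile oxide, and C7 is triply bonded to N4, which bears the formal plus charge and holds O2 with the formal minus charge. The other molecule is a benzoquinone, a six-membered ring with two carbonyl groups at opposite ring positions and one bromine on a ring carbon. C8 and C9 are the two ring carbons of the double bond that has no bromine on it. Each of them bears one hydrogen and is bonded to a carbonyl carbon. The bromine-bearing carbon is bonded to the carbonyl carbon next to C8. The nitrile oxide adds across C8 and C9, and two bonds form: C7-C8 and O2-C9. In the same step C7-N4 drops to a double bond and C8-C9 drops to a single bond. New in the product is a five-membered ring of C7, N4, O2, C9 and C8, which shares C8 and C9 with the old six-membered ring; C8 now bears C7 and a hydrogen, and C9 bears O2 and a hydrogen.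

For this reaction's class there is a card (the numbers of one class's reactions, counted together), made from 34 reactions that we computed ourselves; as drawn, each is a 1,3-dipolar cycloaddition of a nitrile oxide to an alkene; without exception they pair a nitrile oxide with a 2-substituted 1,4-benzoquinone; each holds 13 to 14 non-hydrogen atoms in all. The setting: electronic energy, ωB97M-V/def2-TZVP//B3LYP-D3(BJ)/def2-SVP, the gas phase; a barrier is measured from the separated molecules. On the card the middle eight tenths of the barriers run from 6.2 kcal/mol to 13.3 kcal/mol, around a median of 8.0 kcal/mol. For a member left out, the estimate by the others' median lies 2.2 kcal/mol from its calculated barrier on the mean; it comes within two kcal/mol for 62% of the members. Without this reaction in the count the card's median, its estimate, is 7.9 kcal/mol. This reaction's barrier from the calculation itself is 12.9 kcal/mol. This barrier lies inside the span in which eight of ten of the card's barriers lie. The estimate missed by 5.0 kcal/mol, too low; that is larger than the card's mean error of 2.2 kcal/mol. At the saddle point, for C7-C8 the card's middle eight tenths run from 2.12 Å to 2.22 Å, the card's estimate is 2.17 Å, the calculated length 2.17 Å; for O2-C9 the card's middle eight tenths run from 2.21 Å to 2.40 Å, the card's estimate is 2.29 Å, the calculated length 2.29 Å.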